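`[F:4][C:3][F:2].CC(=O)C(C)(C)[C:6]#[CH:8]`

Take the bonds C3-C8 and C3-C6: which atoms do they join, and does anything have to break to make them? Here is the step as drawn: `[F:4][C:3][F:2].CC(=O)C(C)(C)[C:6]#[CH:8]>>CC(=O)C(C)(C)[C:6]1=[CH:8][C@@:3]1([F:4])[F:2]`. As drawn, from left to right, this step is an addition of a singlet carbene to an alkyne (a cyclopropene forms).

On the left you have two molecules. What is the small one? It is difluorocarbene, a single carbon, C3, with two neighbours, F4 and F2. The other molecule is a terminal alkyne: C8 carries one hydrogen and is joined by a triple bond to C6. And what sits on C6? You find a carbon bearing two methyl groups and an acetyl group, and C6 itself carries no hydrogen. On the right you have one molecule, a cyclopropene with its three-membered ring. Which bonds are new on this side? C3-C8 forms, and C3-C6 forms. Which bonds are gone? You find none in the drawing. C8-C6 is drawn triple on the left and double on the right. How many neighbours does C3 have in the product? It has four: F4, F2, C6 and C8.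

Both levels are run on one set of geometries, from B3LYP-D3(BJ)/def2-SVP; a reaction energy is the difference between the separate, relaxed molecules of the two sides; the energies are electronic, in the gas phase. At B3LYP-D3(BJ)/def2-SVP this step's reaction energy is -58.4 kcal/mol; at ωB97M-V/def2-TZVP it is -50.9 kcal/mol: a shift of +7.5 kcal/mol. Within the class, over 239 counted steps, the same change of level shifts the reaction energy by +6.1 kcal/mol in the median, by +5.0 kcal/mol to +7.3 kcal/mol in eight of ten; this step, one of those counted, lies over that span. For a further step of this class, the estimate of the reaction energy at ωB97M-V/def2-TZVP is the value at B3LYP-D3(BJ)/def2-SVP plus 6.1 kcal/mol, give or take 1.2 kcal/mol, as far as that span reaches from the median; the margin tells how well the one level can stand in for the other in this class, not how accurate either is. For this step the rule yields -58.4 kcal/mol plus 6.1 kcal/mol, that is -52.3 kcal/mol; the calculation at ωB97M-V/def2-TZVP has -50.9 kcal/mol; the difference, 1.4 kcal/mol, is outside the margin.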